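`C#[C:2][C@H:5](O)[CH2:4][C:1](C)=O`

The bonds C1-C2, C5-C2 and C4-C1 are the ones at stake in this step, `C#[C:2][C@H:5](O)[CH2:4][C:1](C)=O>>O[CH:5]=[CH2:4].C#[C:2][C:1](C)=O`. The steps of its class are taken from two public data sets and computed anew: those in which the same pattern of bonds between the same elements forms, breaks and changes in order.

What is the reactant? It is an open-chain hydroxy ketone with a terminal alkyne. C1 is the carbonyl carbon and bears a methyl group. From C1 the chain runs through the methylene carbon C4 to C5, a stereocentre that bears a hydrogen and a hydroxyl group. C5 is also bonded to C2, the inner carbon of an ethynyl group.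

Which bonds change? C5-C2 breaks and C4-C1 breaks. C1-C2 forms in the same step, and C5-C4 rises to a double bond. The ethynyl group thus passes from C5 to C1, and the chain is cut between C4 and C1. No hydrogen changes its carbon, and the hydroxyl group stays on C5. The carbonyl oxygen and the methyl group stay on C1.

How are the reacting atoms arranged at the saddle point? There, C1, C2, C4 and C5 form a ring of four atoms.

What comes out? One molecule gives two, `[CH2:4]=[CH:5]O` and `C#[C:2][C:1](C)=O`. The first is vinyl alcohol: its new double bond joins C5, which bears the hydroxyl group and a hydrogen, to C4, which bears two hydrogens. The stereocentre at C5 is gone. The second is an alkynyl ketone: its new bond joins the carbonyl carbon C1 directly to the ethynyl carbon C2.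

On geometries from B3LYP-D3(BJ)/def2-SVP throughout: electronic energies in the gas phase, with barriers from the minimum at the reactant end of the path. 75.9 kcal/mol at B3LYP/def2-SVP, 75.0 kcal/mol at B3LYP-D3(BJ)/def2-SVP: this step's barrier moves by -0.9 kcal/mol between the two. For that change the class's median is -0.5 kcal/mol over 413 steps computed alike; eight of ten lie between -1.3 kcal/mol and +0.1 kcal/mol; this step lies inside that span. Between B3LYP/def2-SVP and B3LYP-D3(BJ)/def2-SVP the class's median move is small, -0.5 kcal/mol: on a next step of this class computed alike it is the allowance that counts: 0.8 kcal/mol around the barrier at B3LYP/def2-SVP with the median added, as in eight of ten or more of these steps. This step's own sum, 75.4 kcal/mol, misses its barrier at B3LYP-D3(BJ)/def2-SVP by 0.4 kcal/mol: within the allowance; taken as it is, the barrier at B3LYP/def2-SVP misses that at B3LYP-D3(BJ)/def2-SVP by 0.9 kcal/mol; this step is itself among the 413 steps counted.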